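`C[C:3]#[N+:6][C-:2](c1ccco1)[CH:5]=[CH2:9]`

At what separation of C3 and C9 does this step reach its transition state, and how much of the new ring bond exists there? The step as drawn is `C[C:3]#[N+:6][C-:2](c1ccco1)[CH:5]=[CH2:9]>>C[C:3]1=[N:6][C:2](c2ccco2)=[CH:5][CH2:9]1`. As drawn, from left to right, this step is a 1,5-electrocyclisation of a C-vinyl nitrile ylide.

Start with the left side. C3 carries a methyl group and is joined by a triple bond to N6, which bears the formal positive charge. C2 bears the formal negative charge and is bonded to N6, to a furan ring and to C5, and C5 is doubly bonded to the methylene end C9. On the right, the new ring has five members, one of them nitrogen.

One new bond is drawn, C3-C9, and no bond is drawn as broken. C5-C9 drops to a single bond, and C2-C5 rises to a double bond. C3-N6 is drawn triple on the left and double on the right, and C2-N6 is drawn single on both sides.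

The drawing leaves several matters open. How close do the two ends of the new bond come at the saddle point? How far have the neighbouring bonds moved by then? Does charge shift between C3 and C9 as they meet? How high is the step, and where does it end?

The optimised saddle point has C3-C9 measuring 2.44 Å at the transition state, and the ring ends with C3-C9 measuring 1.52 Å at the product end of the path. For the bonding, the charges are IAO charges and the bond orders are of Wiberg's kind, in the IAO basis, at B3LYP-D3(BJ)/def2-SVP. The new bond appears in the calculation as C3-C9 with a bond order of 0.31 at the transition state, and C3-C9 stands at 25% of its change in bond order. Around the nitrogen, the same structure has C3-N6 with a bond order of 1.93 and C2-N6 with a bond order of 1.31. Along the vinyl arm, the calculation shows C5-C9 with a bond order of 1.60 and C2-C5 with a bond order of 1.28.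

Now the charges on the two ends of the new bond. The calculation places 0.00 e on C3 at the reactant end of the path and 0.06 e on C3 at the transition state. At the methylene end, the computed values are -0.31 e on C9 at the reactant end of the path and -0.32 e on C9 at the transition state.

As for the position on the path, the transition state is early, and the path has a single stage.

Turning to the height of the step, what follows is electronic energy at PBE0-D3(BJ)/def2-SVP on geometries from B3LYP-D3(BJ)/def2-SVP in the gas phase wherever nothing else is named, with each barrier counted from the minimum at the reactant end of the path. The calculation gives a 10.8 kcal/mol barrier in electronic energy above the minimum at the reactant end of the path at PBE0-D3(BJ)/def2-SVP//B3LYP-D3(BJ)/def2-SVP in the gas phase. The step ends with a -50.0 kcal/mol reaction energy in electronic energy between the minima at the two ends of the path at PBE0-D3(BJ)/def2-SVP//B3LYP-D3(BJ)/def2-SVP in the gas phase.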